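On seeing `CCC/[CH:8]=[CH:3]/[CH2:2][O:5][C:7]#[N:6]` set beside `CCC[C@H:8]([CH:3]=[CH2:2])[N:6]=[C:7]=[O:5]`, the forecaster thought of a closed loop of six atoms, C8, C3, C2, O5, C7 and N6, around which the bonds change places. What the drawn structures themselves say is plain enough. The O5-C2 bond breaks and the N6-C8 bond forms. The double bond drawn between C3 and C8 drops to a single bond, while C2-C3 rises to a double bond. Within the heteroatom unit, the N6-C7 triple bond becomes a double bond as drawn and C7-O5 rises to a double bond. The whole change can be written as `CCC/[CH:8]=[CH:3]/[CH2:2][O:5][C:7]#[N:6]>>CCC[C@H:8]([CH:3]=[CH2:2])[N:6]=[C:7]=[O:5]`.

The forecaster reasoned that no charges would need to separate as the electrons move around this loop. It reasoned further that the product's cumulated nitrogen-carbon-oxygen unit should be considerably more stable than the cyanate, so that the step should release a good deal of energy. From that driving force the forecaster inferred that the transition state would be early, with the carbon-oxygen bond expected to be only moderately stretched and the nitrogen-carbon contact expected to be still long. The forecaster judged the cyano nitrogen to be a good nucleophilic terminus and the allylic carbon-oxygen bond to be weak and polarized. The barrier was therefore expected to lie below that of an all-carbon rearrangement of the same type.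

The geometry of the saddle point is the natural place to begin, and here the reacting atoms form a ring of six atoms. For the breaking bond, the optimised structures give an O5-C2 distance of 1.48 Å at the reactant end of the path and an O5-C2 distance of 2.04 Å at the transition state. On this length, the forecast of 1.95 Å for O5-C2 is 0.09 Å shorter than the calculated value and counts as a hit. The forming bond is the other quantity of interest, and the saddle point has an N6-C8 distance of 2.44 Å, to be set against an N6-C8 distance of 1.45 Å at the product end of the path. The blind forecast of 2.25 Å for N6-C8 at the transition state is 0.19 Å shorter than the calculated value.

Distances alone do not say how far each bond has come, and a bond-order analysis is the usual supplement. In what follows, the bond orders are of Wiberg's kind, in the IAO basis and the charges are IAO charges, at B3LYP-D3(BJ)/def2-SVP. The computed structure shows a bond order of 0.34 for O5-C2 at the transition state and a bond order of 0.17 for N6-C8. Expressed as progress, O5-C2 stands at 60% of its change in bond order, whereas N6-C8 stands at 18% of its change in bond order. The motion along the reaction coordinate can be examined in the same terms. The saddle point carries a single imaginary frequency of 271i cm-1, and within that mode O5-C2 makes up 63% of the stretching of the two forming and breaking bonds in the imaginary mode. Averaging over both bonds, on average the two forming and breaking bonds stand at 39% of their change in bond order at the transition state. Regarding the position of the saddle point on the path, the blind forecast that the transition state would be early holds: the saddle point is early.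

The energies remain. As a convention for them, what follows is enthalpy at PBE0-D3(BJ)/def2-TZVP on geometries from B3LYP-D3(BJ)/def2-SVP in the gas phase wherever nothing else is named, with each barrier counted from the reactant at its lowest located minimum. The overall change from cyanate to isocyanate comes out as a -28.3 kcal/mol reaction energy in enthalpy between the separate, relaxed molecules of the two sides at PBE0-D3(BJ)/def2-TZVP//B3LYP-D3(BJ)/def2-SVP in the gas phase. The height of the saddle point depends on the functional chosen, and one of the alternatives examined yields an 18.9 kcal/mol barrier in enthalpy above the reactant at its lowest located minimum at M06-2X/def2-TZVP//B3LYP-D3(BJ)/def2-SVP in the gas phase. The reference treatment of this case provides a 13.4 kcal/mol barrier in enthalpy above the reactant at its lowest located minimum at PBE0-D3(BJ)/def2-TZVP//B3LYP-D3(BJ)/def2-SVP in the gas phase. Against that number, the blind forecast of 22.0 kcal/mol for the barrier in enthalpy above the reactant at its lowest located minimum at PBE0-D3(BJ)/def2-TZVP//B3LYP-D3(BJ)/def2-SVP in the gas phase lies 8.6 kcal/mol over the calculated value.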